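`c1ccc([S:4][O:1][CH2:3][C:9]#[C:5]C2CCC2)cc1`

What can be read off the drawing before anything is assumed? S4 carries a phenyl ring and is bonded to O1; O1 links it to the methylene carbon C3; C3 stands on the alkyne carbon C9, and the far alkyne carbon C5 bears a cyclobutyl group. The step as drawn is `c1ccc([S:4][O:1][CH2:3][C:9]#[C:5]C2CCC2)cc1>>c1ccc([S@@:4]([C:5](C2CCC2)=[C:9]=[CH2:3])=[O:1])cc1`.

The step drawn here, read from left to right, is a [2,3]-sigmatropic rearrangement of a propargylic sulfenate to an allenyl sulfoxide.

The drawing fixes the bookkeeping: C5-S4 forms and C3-O1 breaks, while C9-C3 and O1-S4 each rise to a double bond and C5-C9 drops from a triple to a double bond. At the transition state S4, O1, C3, C9 and C5 make a ring of five atoms.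

The forecaster reasoned that the reaction would trade a weak sulfur-oxygen single bond for a strong sulfur-oxygen double bond and a new carbon-sulfur bond. It expected this exchange to carry the sulfoxide clearly below the sulfenate. It thought the change from alkyne to allene would temper that release. The forecaster expected no separated charges and no radicals. The forecaster judged that the chain would already lie close to the sulfur, and it expected the ring to form with ease.

How high is the saddle point, then, and what exactly is meant by high? Unless the sentence names something else, read every energy as electronic energy at ωB97M-V/def2-TZVP on geometries from B3LYP-D3(BJ)/def2-SVP in the gas phase and every barrier as measured from the reactant at its lowest located minimum.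

On that footing the calculation finds a barrier of 25.1 kcal/mol in electronic energy above the reactant at its lowest located minimum at ωB97M-V/def2-TZVP//B3LYP-D3(BJ)/def2-SVP in the gas phase. The blind forecast of 18.0 kcal/mol for the barrier in electronic energy above the reactant at its lowest located minimum at ωB97M-V/def2-TZVP//B3LYP-D3(BJ)/def2-SVP in the gas phase proved 7.1 kcal/mol too low.

But is bare electronic energy the right quantity to quote? Zero-point motion brings a barrier of 23.1 kcal/mol in electronic energy with zero-point energy above the reactant at its lowest located minimum at ωB97M-V/def2-TZVP//B3LYP-D3(BJ)/def2-SVP in the gas phase. Next in line stands a barrier of 23.0 kcal/mol in enthalpy above the reactant at its lowest located minimum at ωB97M-V/def2-TZVP//B3LYP-D3(BJ)/def2-SVP in the gas phase.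

The free energy of activation is the gap in Gibbs free energy between the saddle point and the reactant, the quantity that enters a rate. The harmonic treatment yields a barrier of 22.9 kcal/mol in free energy (harmonic, 1 atm) above the reactant at its lowest located minimum at ωB97M-V/def2-TZVP//B3LYP-D3(BJ)/def2-SVP in the gas phase. Its counterpart for the other standard state is a barrier of 22.9 kcal/mol in free energy (harmonic, 1 M) above the reactant at its lowest located minimum at ωB97M-V/def2-TZVP//B3LYP-D3(BJ)/def2-SVP in the gas phase. The same comparison can be made within the geometry calculation, where going from electronic energy to free energy (harmonic, 1 atm) at B3LYP-D3(BJ)/def2-SVP in the gas phase lowers the barrier, counted from the reactant at its lowest located minimum, by 2.2 kcal/mol.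

What of the low modes, always the shakiest part of a harmonic count? Their separate treatment leaves a barrier of 23.0 kcal/mol in free energy (low modes after Grimme, 1 atm) above the reactant at its lowest located minimum at ωB97M-V/def2-TZVP//B3LYP-D3(BJ)/def2-SVP in the gas phase. Taken to the other standard state, the figure is a barrier of 23.0 kcal/mol in free energy (low modes after Grimme, 1 M) above the reactant at its lowest located minimum at ωB97M-V/def2-TZVP//B3LYP-D3(BJ)/def2-SVP in the gas phase.

From where is the climb counted? The path has its own starting point, and from it the calculation reports a barrier of 25.1 kcal/mol in electronic energy above the minimum at the reactant end of the path at ωB97M-V/def2-TZVP//B3LYP-D3(BJ)/def2-SVP in the gas phase.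

And where does the step lead? The path has a reaction energy that comes to 1.7 kcal/mol in electronic energy between the minima at the two ends of the path at ωB97M-V/def2-TZVP//B3LYP-D3(BJ)/def2-SVP in the gas phase. Its geometry calculation returns a reaction energy that comes to 11.1 kcal/mol in electronic energy between the minima at the two ends of the path at B3LYP-D3(BJ)/def2-SVP in the gas phase. The step has a reaction energy that comes to -1.0 kcal/mol in electronic energy between the reactant and the product, each at its lowest located minimum at ωB97M-V/def2-TZVP//B3LYP-D3(BJ)/def2-SVP in the gas phase. The blind forecast of -18.0 kcal/mol for the reaction energy in electronic energy between the reactant and the product, each at its lowest located minimum at ωB97M-V/def2-TZVP//B3LYP-D3(BJ)/def2-SVP in the gas phase proved 17.0 kcal/mol too low. By experiment this kind of rearrangement runs downhill, even where a calculation makes it uphill: in solution, propargylic sulfenates as a rule turn wholly into the allenyl sulfoxides.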